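The reacting atoms of `CC(=O)Oc1ccccc1-[n:2]1[n:3][n:5][c:4](C)[n:1]1` carry two substituents as drawn: a methyl group on C4 and a benzene ring on N2. That benzene ring bears an acetyl ester group, bound through its single-bonded oxygen, on the ring carbon next to the one joined to N2. The other side of the step holds two molecules, the nitrile imine `CC(=O)Oc1ccccc1[N-:2][N+:1]#[C:4]C` and dinitrogen, `[N:3]#[N:5]`. The step drawn here, read from left to right, is a loss of dinitrogen from a 2-substituted tetrazole to a nitrile imine.

The five-membered ring of the reactant consists of four nitrogens and one carbon, in the sequence N2, N3, N5, C4, N1, and N1 closes back onto N2. N1, N3 and N5 bear no substituent. Two ring bonds break: C4-N5 and N2-N3. The ring is thereby divided into two fragments. No bond appears between atoms that were apart in the reactant. N3 and N5 make up dinitrogen, drawn with a triple bond between them and with no other partner. The second fragment is an open chain of N2, N1 and C4, with the benzene ring at the N2 end and the methyl group at the C4 end. N2 is drawn with a formal negative charge. N1 carries a formal positive charge, with a single bond to N2 and a triple bond to C4. The two formal charges cancel, and the nitrile imine is neutral as drawn.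

The energies are electronic, in the gas phase; the geometries come from B3LYP-D3(BJ)/def2-SVP and stay the same at both levels; each reaction energy is taken between the separate, relaxed molecules of the two sides. From B3LYP/def2-SVP to B3LYP-D3(BJ)/def2-SVP this step's reaction energy goes from 14.9 kcal/mol to 20.0 kcal/mol, a shift of +5.1 kcal/mol. For this class (274 counted steps), shifts run from +2.9 kcal/mol to +4.3 kcal/mol in eight cases of ten, with a median of +3.6 kcal/mol; among those counted, this step lies over that span. With a further step of this class in hand, add 3.6 kcal/mol to its reaction energy at B3LYP/def2-SVP to estimate the one at B3LYP-D3(BJ)/def2-SVP, with a margin of 0.7 kcal/mol, as far as that span reaches from the median; that margin is on the change of level alone. This step by the rule: 14.9 kcal/mol plus 3.6 kcal/mol comes to 18.5 kcal/mol, against 20.0 kcal/mol at B3LYP-D3(BJ)/def2-SVP, a gap of 1.5 kcal/mol, outside the margin.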